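Notes on one swap at one carbon. Drawn out for the 2-furyl member, the step is `C/[N+:1]([CH2-:7])=[CH:2]\C.C[C:3]#[C:8]c1ccco1>>C[N:1]1[CH2:7][C:3](C)=[C:8](c2ccco2)[C@H:2]1C`. The nitrogen partner is `[CH2-:7]/[N+:1](C)=[CH:2]/C`: N1 and C2 each bear a methyl group, and C7 is a bare methylene end. The alkyne is `C[C:3]#[C:8]c1ccco1`: C3 bears a methyl group and C8 bears the furan ring. The 3-furyl member brings `C[C:3]#[C:8]c1ccoc1` to the same ylide. C2-C8 and C7-C3 form, so a five-membered ring closes through N1, C2, C8, C3 and C7. The swap sits directly on C8, an atom that gains a bond. In the 2-furyl member the ring oxygen stands next to the carbon attached to C8; in the 3-furyl member one ring carbon stands between them.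

From the structures one would expect the barrier to hang on how low the alkyne's empty orbital lies. The forecaster thought it should also depend on how well the furan takes up an electron deficiency developing at C8, but mistook the polarity: the ylide is the donor, so the alkyne gains electron density. The forecaster reasoned that a 2-furyl ring would be fully conjugated with the triple bond. That should lower the empty orbital and spread the charge over the whole ring. The forecaster reasoned that a 3-furyl ring would be a poorer conjugating partner. The forecaster expected the 2-furyl member to have the lower barrier and also guessed the size of the gap.

Unless something else is named, barriers are counted from the separated molecules and given in electronic energy, in the gas phase, at ωB97M-V/def2-TZVP//B3LYP-D3(BJ)/def2-SVP. The blind forecast that the 2-furyl member would have the lower barrier holds: the barrier in electronic energy above the separated molecules at ωB97M-V/def2-TZVP//B3LYP-D3(BJ)/def2-SVP in the gas phase for the 2-furyl member, -2.8 kcal/mol, is lower than that for the 3-furyl member, -0.9 kcal/mol. On the size of the gap, the blind forecast of 1.2 kcal/mol for the gap by which the 2-furyl member would lie below the other, both barriers taken in electronic energy above the separated molecules at ωB97M-V/def2-TZVP//B3LYP-D3(BJ)/def2-SVP in the gas phase, came out 0.7 kcal/mol too small, which counts as a hit. Member to member, the barrier in electronic energy above the separated molecules at ωB97M-V/def2-TZVP//B3LYP-D3(BJ)/def2-SVP in the gas phase of the 3-furyl member lies 1.9 kcal/mol above that of the 2-furyl member.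

Now the transition states. Bond orders are Wiberg bond orders in the IAO basis, at B3LYP-D3(BJ)/def2-SVP. The bonds to look at are C2-C8, which closes on the furan-bearing carbon, and C7-C3, which closes on the methyl-bearing alkyne carbon. In the calculation, C7-C3 at the transition state of the 2-furyl member, 2.45 Å, is shorter than C2-C8, 2.69 Å. The optimised structure of the other member has the same pair: C7-C3 at the transition state of the 3-furyl member, 2.42 Å, is shorter than C2-C8, 2.67 Å. Setting the two side by side, the two members are about the same in the C2-C8 distance, the C7-C3 distance, the share of its change in bond order that C2-C8 has made and the share of its change in bond order that C7-C3 has made, all at the transition state. On position along the path, the transition state is early in both members.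

The step ends at `C[C:3]1=[C:8](c2ccco2)[C@@H:2](C)[N:1](C)[CH2:7]1` and `C[C:3]1=[C:8](c2ccoc2)[C@@H:2](C)[N:1](C)[CH2:7]1`, each with the furan ring on C8. For these end points, the reaction energy in electronic energy between the separate, relaxed molecules of the two sides at ωB97M-V/def2-TZVP//B3LYP-D3(BJ)/def2-SVP in the gas phase for the 3-furyl member, -90.4 kcal/mol, is higher than that for the 2-furyl member, -91.6 kcal/mol. A second pair of barriers closes these notes: the barrier in electronic energy above the separated molecules at B3LYP-D3(BJ)/def2-SVP in the gas phase for the 2-furyl member, -5.6 kcal/mol, is lower than that for the 3-furyl member, -3.9 kcal/mol.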